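Which groups sit on or next to the reacting atoms in `C[C@H]1[C@H](S(C)(=O)=O)[C@@H:7]2[CH:5]=[N:1][C@@:6]1(C)[N:3]=[N:2]2>>C[C@H]1[C@H](S(C)(=O)=O)[CH:7]=[CH:5][N:1]=[C:6]1C.[N:2]#[N:3]`? C6 carries a methyl group and C7 a hydrogen. The ring carbon joined to C6 bears another methyl group, and the ring carbon joined to C7 bears the methylsulfonyl group.

As drawn, from left to right, this step is a retro-Diels-Alder loss of dinitrogen from the bridged adduct of an azine and an alkene or allene.

What is each molecule? The reactant `C[C@H]1[C@H](S(C)(=O)=O)[C@@H:7]2[CH:5]=[N:1][C@@:6]1(C)[N:3]=[N:2]2` is a bicycle with C6 and C7 as its bridgeheads, joined by three bridges of two atoms each: N3 and N2, N1 and C5, and the two saturated ring carbons that carry the substituents named above. The product side holds two molecules: `CC1=NC=C[C@@H](S(C)(=O)=O)[C@@H]1C`, a single six-membered ring with one nitrogen atom, and dinitrogen, `N#N`.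

Which bonds are gone? C6-N3 breaks and N2-C7 breaks. Those two bonds are the whole link between the N3-N2 unit and the ring.

Which bonds are new on the product side? Every bonded pair there is already bonded in the reactant. C6-N1 rises to a double bond, and so does C7-C5. C5-N1 drops to a single bond. N3-N2 is drawn double in the reactant and triple in dinitrogen.

Both reaction energies are differences between the separate, relaxed molecules of the two sides, product side less reactant side; the class is one in which one molecule becomes two; everything here is at B3LYP-D3(BJ)/def2-SVP in the gas phase, the geometries and harmonic frequencies too. This step's reaction energy is -35.0 kcal/mol in electronic energy and -38.9 kcal/mol with zero-point energy: a correction of -3.9 kcal/mol. The correction is a change in zero-point energy, the energy that every vibration keeps even at absolute zero: where one molecule splits, some of its vibrations turn into translation and rotation of the two parts, which takes from the product side's zero-point energy.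

Over all 8,144 computed steps in which one molecule becomes two, whatever their class, none larger than 24 non-hydrogen atoms, the correction has a median of -3.8 kcal/mol, and four in five lie between -5.0 kcal/mol and -2.4 kcal/mol; for any such step of a class not counted here: take 3.8 kcal/mol off its electronic reaction energy; margin 1.4 kcal/mol.

In this class by itself 538 steps are counted: a median correction of -4.1 kcal/mol, with four in five from -4.4 kcal/mol to -3.8 kcal/mol; this step's own correction lies inside that range. With the class known, take 4.1 kcal/mol off a further step's electronic reaction energy to get the one with zero-point energy, with a margin of 0.3 kcal/mol, that range's farthest reach from its median; the two margins come from how far the corrections scatter; the error of the level itself is in neither.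

This step by the coarser rule: -38.8 kcal/mol, against -38.9 kcal/mol from the calculation, a gap of 0.1 kcal/mol, inside that rule's margin of 1.4 kcal/mol. Worked with the class's median, -35.0 kcal/mol less 4.1 kcal/mol comes to -39.1 kcal/mol, 0.2 kcal/mol from the computed -38.9 kcal/mol, inside the class's margin of 0.3 kcal/mol; on this step the rule by the count of molecules is the closer of the two.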